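`CC(C)[S@@:7]([CH2:8][CH:3]=[CH2:1])=[N:6]C(=O)c1ccoc1`

Notes on an allyl group moving from sulfur to nitrogen. S7 bears an isopropyl group, the allyl chain through C8, and a double bond to N6. N6 carries the carbonyl of a furoyl group. The chain runs C8, C3, C1, with the double bond drawn between C3 and C1, so C1 is the terminal alkene carbon.

As drawn: `CC(C)[S@@:7]([CH2:8][CH:3]=[CH2:1])=[N:6]C(=O)c1ccoc1>>CC(C)[S:7][N:6](C(=O)c1ccoc1)[CH2:1][CH:3]=[CH2:8]`.

As drawn, from left to right, this step is a [2,3] rearrangement of an allyl sulfilimine to an N-allyl sulfenamide.

Reading the two sides against each other: C1-N6 forms and C8-S7 breaks. C3-C8 rises to a double bond, and C1-C3 and S7-N6 each drop to a single bond. S7 keeps its isopropyl group, N6 keeps the furoyl group, and S7 and N6 stay joined.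

The forecaster reasoned that the sulfur-carbon bond at C8 is the weakest link and easily stretched. It argued that relief of the charge-separated sulfur-nitrogen arrangement would drive the step, and it expected a facile rearrangement with a barrier to match. The forecaster expected a strongly exothermic step and an early transition state, with the new C1-N6 bond still long. The stretch of C8-S7 should lead the motion, and formation of C1-N6 should come behind it as the allyl terminus swings toward N6. The forecaster pictured one pericyclic event, so no intermediate would intervene and the path would run in a single stage.

Now along the path. What follows is electronic energy at B3LYP-D3(BJ)/def2-SVP in the gas phase, with each barrier counted from the minimum at the reactant end of the path, wherever nothing else is named. The charges are IAO charges and the bond orders are of Wiberg's kind, in the IAO basis.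

The two bonds to watch are C1-N6 and C8-S7: once 2% of the stretch of the path in which the bonds change lies behind, the electronic energy at B3LYP-D3(BJ)/def2-SVP in the gas phase has come to 2.5 kcal/mol above the minimum at the reactant end of the path; C1-N6 measures 2.88 Å (bond order 0.03), C8-S7 measures 1.95 Å (0.78).

Where does the transition state lie? The transition state lies at 54% of the stretch of the path in which the bonds change.

At that place the labels to read are again C1-N6 and C8-S7: once 54% of the stretch of the path in which the bonds change lies behind, the electronic energy at B3LYP-D3(BJ)/def2-SVP in the gas phase has come to 9.9 kcal/mol above the minimum at the reactant end of the path; C1-N6 measures 2.26 Å (bond order 0.30), C8-S7 measures 2.51 Å (0.34).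

The blind forecast that the transition state would be early does not hold: the two forming and breaking bonds have made 45% of their change in bond order at the transition state, on average: by that measure (under 40% early, over 60% late) it is central; where it lies on the way, in per cent of the stretch, is another measure.

Do the two bonds change together or one after the other? The blind forecast that C8-S7 would change before C1-N6 along the path holds: along the path C1-N6 lags behind C8-S7. C8-S7 is half changed at 44% of the stretch of the path in which the bonds change, while C1-N6 is half changed at 67% of that stretch.

How high is the climb? The calculation gives a 21.1 kcal/mol barrier at ωB97M-V/def2-TZVP//B3LYP-D3(BJ)/def2-SVP in the gas phase, in electronic energy, above the minimum at the reactant end of the path. Beside it stands a 9.9 kcal/mol barrier at B3LYP-D3(BJ)/def2-SVP in the gas phase, in electronic energy, above the minimum at the reactant end of the path. The blind forecast of 20.0 kcal/mol for the barrier in electronic energy above the minimum at the reactant end of the path at B3LYP-D3(BJ)/def2-SVP in the gas phase was 10.1 kcal/mol too high.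

Then the shape of the path: the blind forecast that the path would run in one stage holds: the path runs in one stage.

The point at 54% of the stretch of the path in which the bonds change is not the path's end: its energy stands 30.8 kcal/mol above the minimum at the product end of the path. The step has a reaction energy of -20.9 kcal/mol at B3LYP-D3(BJ)/def2-SVP in the gas phase, in electronic energy, between the minima at the two ends of the path. Oxidised sulfur needs a larger basis than def2-SVP. B3LYP-D3(BJ)/def2-SVP puts this step's reaction energy too low: on the same geometries ωB97M-V/def2-TZVP gives -13.9 kcal/mol.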